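Two bonds have to change in `C[Si-:1](C)[S@@H+:7]CCc1cc(F)cc(F)c1>>C[SiH:1](C)[S:7]CCc1cc(F)cc(F)c1`: Si1-H7 forms and S7-H7 breaks. Read the drawing with me. In the reactant, Si1 carries a formal negative charge and S7 a formal positive one, and the two atoms are bonded to each other. H7 starts on S7 and ends on Si1, and in the product both formal charges are gone.

Now, what do we vary? Take `C[Si-:1](C)[SH+:7]CCc1cc(F)cc(F)c1` and set `C[Si-:1](C)[SH+:7]CCc1c(F)c(F)c(F)c(F)c1F` beside it. The 3,5-difluorophenyl ring gives way to a pentafluorophenyl ring, and two ring fluorines become five. Where does that change sit? Count along the chain from S7: you pass two methylene groups and then reach the ring. The change therefore sits on no atom that gains or loses a bond, and next to none of them.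

That leaves you with open questions. What happens to the barrier? And how do the two bonds stand at each transition state?

Start with the convention for the energies: unless the sentence names something else, read every energy as electronic energy at ωB97M-V/def2-TZVP on geometries from B3LYP-D3(BJ)/def2-SVP in the gas phase and every barrier as measured from the reactant at its lowest located minimum. Now the barrier itself. In the calculation, going from the 3,5-difluorophenyl member to the pentafluorophenyl member lowers the barrier in electronic energy above the reactant at its lowest located minimum at ωB97M-V/def2-TZVP//B3LYP-D3(BJ)/def2-SVP in the gas phase by 1.5 kcal/mol, from 13.6 kcal/mol to 12.1 kcal/mol.

Turn to the transition states. The ring hangs on the sulfur side of the molecule. The bond to ask about next is S7-H7. How long is it? In the optimised structures, S7-H7 at the transition state of the 3,5-difluorophenyl member, 1.66 Å, is longer than that bond at the transition state of the pentafluorophenyl member, 1.59 Å. And on the silicon side? There, Si1-H7 at the transition state of the 3,5-difluorophenyl member, 1.67 Å, is shorter than that bond at the transition state of the pentafluorophenyl member, 1.71 Å.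

Lengths are one measure, and bond orders are another: bond orders are Wiberg bond orders in the IAO basis, at B3LYP-D3(BJ)/def2-SVP. How far has the breaking bond come? Here, the share of its change in bond order that S7-H7 has made at the transition state of the pentafluorophenyl member, 53%, is smaller than that at the transition state of the 3,5-difluorophenyl member, 60%. And the forming bond? For this one, the share of its change in bond order that Si1-H7 has made at the transition state of the 3,5-difluorophenyl member, 60%, is larger than that at the transition state of the pentafluorophenyl member, 54%.

How evenly do the two bonds move within each member? You can read it directly: at the transition state of the 3,5-difluorophenyl member, Si1-H7 and S7-H7 are about equally far along, and Si1-H7 and S7-H7 are about equally far along at the transition state of the pentafluorophenyl member. On the path as a whole, the transition state is central in both members.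

Where does the step end? As computed, the reaction energy in electronic energy between the reactant and the product, each at its lowest located minimum at ωB97M-V/def2-TZVP//B3LYP-D3(BJ)/def2-SVP in the gas phase for the 3,5-difluorophenyl member, -56.2 kcal/mol, and that for the pentafluorophenyl member, -56.8 kcal/mol, are about the same.

A second pair of barriers belongs here: the barrier in electronic energy above the reactant at its lowest located minimum at B3LYP-D3(BJ)/def2-SVP in the gas phase for the 3,5-difluorophenyl member, 8.4 kcal/mol, and that for the pentafluorophenyl member, 9.1 kcal/mol, are about the same.

How does the barrier go with the S7-H7 distance at the transition state?

In this pair the lower barrier in electronic energy above the reactant at its lowest located minimum at ωB97M-V/def2-TZVP//B3LYP-D3(BJ)/def2-SVP in the gas phase goes with the shorter S7-H7 distance at the transition state.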